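Let us stand at the reactant end of the path and simply look at what is drawn: `[H]/[O+:1]=[C-:7]/[CH:5](C)/[C:6](N)=C/N`. C7 carries the formal negative charge and is drawn with a double bond to O1, which carries a hydrogen and the formal positive charge. C7 is bonded to C5. C5 carries a hydrogen and a methyl group, and it holds C6. C6 bears an amino group and is joined by a double bond to a further carbon with an amino group of its own.

Now we write the product beside it: `C/[CH:5]=[C:7]([OH:1])\[C:6](N)=C\N`. The alkenyl group built on C6 has changed its seat. C7-C6 forms. C6-C5 breaks. In the drawing C7-O1 drops to a single bond, leaving a plain hydroxyl group on C7. C7-C5 rises to a double bond. So this is a shift of a carbon group from one carbon to its neighbour. At the saddle point C5, C6 and C7 make a ring of three atoms, and O1 stays outside that ring.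

What do we want to know? How high is the climb? Where on the path does the top lie? And do the new bond and the old bond of C6 change together, or one after the other?

Two conventions go on the board so that the numbers make sense. One is that bond orders are Wiberg bond orders in the IAO basis. The other is that what follows is electronic energy at B3LYP-D3(BJ)/def2-SVP in the gas phase wherever nothing else is named, with each barrier counted from the minimum at the reactant end of the path.

We start walking, and we keep our eyes on C6 and its two partners in the ring. In the calculation, at 24% of the stretch of the path in which the bonds change the electronic energy at B3LYP-D3(BJ)/def2-SVP in the gas phase is 11.6 kcal/mol above the minimum at the reactant end of the path, with C7-C6 at 1.86 Å (bond order 0.42), C6-C5 at 1.57 Å (0.82).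

The next thing to look for is the top of the path, with the same two distances in view. We find that the transition state comes at 58% of the stretch of the path in which the bonds change. There, at 58% of the stretch of the path in which the bonds change the electronic energy at B3LYP-D3(BJ)/def2-SVP in the gas phase is 22.0 kcal/mol above the minimum at the reactant end of the path, with C7-C6 at 1.61 Å (bond order 0.77), C6-C5 at 1.87 Å (0.47).

That brings us to the height. The path itself has a barrier in electronic energy above the minimum at the reactant end of the path at B3LYP-D3(BJ)/def2-SVP in the gas phase that comes to 22.0 kcal/mol. On the same geometries the second method yields a barrier in electronic energy above the minimum at the reactant end of the path at ωB97M-V/def2-TZVP//B3LYP-D3(BJ)/def2-SVP in the gas phase that comes to 25.3 kcal/mol.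

Now the question of sequence for the two bonds at C6. Here along the path C6-C5 lags behind C7-C6.

What remains is the product end of the stretch, where we ask where C6 stands relative to C5 and C7 and what the energy is. The computed path shows that at 99% of the stretch of the path in which the bonds change the electronic energy at B3LYP-D3(BJ)/def2-SVP in the gas phase is 9.2 kcal/mol below the minimum at the reactant end of the path, with C7-C6 at 1.51 Å (bond order 0.98), C6-C5 at 2.27 Å (0.03).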